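At the reactant end of the path, before any bond has started to change, the molecule is `CO[C@@H:7]1[CH:3]=[C:9](C(F)(F)F)[O:2]1`. The other end of the path is `CO/[CH:7]=[CH:3]/[C:9](C(F)(F)F)=[O:2]`. Both ends carry the same atoms under the same labels, and no atom enters or leaves.

The step drawn here, read from left to right, is a four-electron ring opening of a 2H-oxete.

What does the reactant hold as drawn? It holds a ring of four atoms. O2 is joined to C7 and to C9, C7 is joined to C3, and C3 is joined to C9 by the one double bond of the ring. C7 is the saturated ring carbon and the drawn stereocentre.

Which bond breaks? O2-C7 breaks, and with it the ring is open. No new bond forms between atoms that were apart in the reactant. The other ring neighbours stay joined to each other.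

What becomes of those remaining ring bonds? O2-C9 rises to a double bond. C3-C7 rises to a double bond. C9-C3 drops to a single bond. Read along the open chain O2, C9, C3, C7, the drawn product has a double bond at each end and a single bond in the middle.

What sits on the reacting atoms? C7 bears the methoxy group and one hydrogen. C3 bears one hydrogen and nothing else. C9 bears the trifluoromethyl group. O2 bears no group at all. The methoxy group and the trifluoromethyl group stay on their carbons from one end of the path to the other, and each hydrogen stays on its carbon too.

What does the other end look like, then? O2 is now a carbonyl oxygen and C9 the carbon of a ketone, flanked by the trifluoromethyl group on one side and by C3 on the other. C3 and C7 make up an alkene with the methoxy group on C7. It is drawn as the trans alkene, with the methoxy group and C9 on opposite sides of the C3-C7 double bond. The stereocentre at C7 is gone, and the open chain is an isomer of the ring.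

A bond's progress is the share made of its change in Wiberg bond order from end to end of the path; the energies, electronic, in the gas phase, at B3LYP-D3(BJ)/def2-SVP, count from the minimum at the reactant end of the path. The barrier comes to 8.6 kcal/mol, the reaction energy to -32.4 kcal/mol. The saddle point in numbers: O2-C7 1.98 Å (bond order 0.43). At the saddle point the breaking bond has come 52% of its way; its class, 216 steps computed alike, has a median of 48%, with eight of ten from 45% to 57%: this step lies inside that span. Halved at the median of their reaction energies, -27.6 kcal/mol, these steps show a median of 48% at the saddle points of the more downhill half and of 50% in the other half: 2 points apart, the more downhill half the less far along, but step by step the tie is weak (a correlation of +0.23 between reaction energy and progress; under +0.50): in this class the two halves do not part clearly; this step is of the more downhill half. Beside two other classes computed alike, from the most downhill on, each with its median reaction energy and the median of how far the bonds have come at its saddle points: 633 steps of the kind a 1,3-dipolar cycloaddition of a sulfine (a thiocarbonyl oxide) to an alkyne: -56.9 kcal/mol, 30%; this step's own class, 216 steps: -27.6 kcal/mol, 48%; 53 steps of the kind a [2+2] cycloreversion of a 4-alkylidene beta-lactone to two ketenes: +24.5 kcal/mol, 57%. On a next step of this step's class allow for 9 points to either side of the class's median: eight of ten or more of its steps lie within that. At the more reliable ωB97M-V/def2-TZVP the median reaction energy for the 1,3-dipolar cycloaddition of a sulfine to an alkyne would be about -49 kcal/mol in place of -56.9 kcal/mol.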